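`Cl[C:6]([CH:1]=[CH2:4])=[CH2:8].O=C1C=CC(=O)[CH:7]=[C:3]1Br>>O=C1C=CC(=O)[C@H:7]2[CH2:8][C:6](Cl)=[CH:1][CH2:4][C@@:3]12Br`

`Cl[C:6]([CH:1]=[CH2:4])=[CH2:8].O=C1C=CC(=O)[CH:7]=[C:3]1Cl>>O=C1C=CC(=O)[C@H:7]2[CH2:8][C:6](Cl)=[CH:1][CH2:4][C@@:3]12Cl`

Taken from left to right as drawn, the one reaction is a Diels-Alder reaction and so is the other.

The bromo member and the chloro member share their diene on the left-hand side: a chain of four carbons, C8, C6, C1, C4, with chlorine on C6. Its partner in each case is a six-membered ring with two carbonyl groups, and C3 and C7 are the ring carbons that react. Right-hand side, both members: one bicyclic product, where the partner's ring shares C3 and C7 with a new six-membered ring of C3, C7, C8, C6, C1 and C4.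

Note to self on the bonds, same for both: C4-C3 and C8-C7 form. C6-C8, C4-C1 and C3-C7 each drop to a single bond, and C1-C6 rises to a double bond. No pair of atoms loses its connection outright; what goes is the second bond of three double bonds.

The one changed group is the halogen on C3: bromine in the bromo member, chlorine in the chloro member. It is a separate atom from the chlorine on C6. On the left-hand side it sits on C3, a doubly bonded ring carbon. On the right-hand side it sits on that same atom, now bonded to C4 as well. Either way it stands directly on an atom whose bonds change, next to C7.

A reaction energy is, for both members, the difference between the separate, relaxed molecules of the two sides, left-hand side subtracted from right-hand side; the four numbers rest on the structures optimised at B3LYP-D3(BJ)/def2-SVP; neither the kind of energy nor the medium changes: each number is an electronic reaction energy in the gas phase; which member has the lower, that is the more negative, reaction energy is said only for differences above 1.0 kcal/mol.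

The reaction energies at B3LYP-D3(BJ)/def2-SVP are -45.3 kcal/mol (the bromo member) and -44.9 kcal/mol (the chloro member); with a difference of 0.4 kcal/mol no lower member is named.

At B3LYP-D3(BJ)/def2-TZVP, -37.4 kcal/mol is computed as the reaction energy of the bromo member, -36.2 kcal/mol as that of the chloro member: a difference of 1.2 kcal/mol, and the bromo member lies lower.

The difference, the chloro member's reaction energy less the bromo member's, is itself a reaction energy: that of a formal exchange, the chloro member's reaction run forwards and the bromo member's run backwards.

The bromo member's reaction energy shifts by +7.9 kcal/mol between B3LYP-D3(BJ)/def2-SVP and B3LYP-D3(BJ)/def2-TZVP; the chloro member's shifts by +8.7 kcal/mol; the difference reads +0.4 kcal/mol at B3LYP-D3(BJ)/def2-SVP and +1.2 kcal/mol at B3LYP-D3(BJ)/def2-TZVP and so changes by 0.8 kcal/mol.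

Within the class (3,580 counted pairs from 3,825 reactions), by size, reaction energies shift by 7.7 kcal/mol in the median and differences change by 0.4 kcal/mol; eight in ten differences change by no more than 0.9 kcal/mol; of 2,304 pairs with a lower member at B3LYP-D3(BJ)/def2-SVP, that member is still the lower at B3LYP-D3(BJ)/def2-TZVP in 2,049, the other one in 27, and the call is too close in 228; this pair was itself counted.

In the case of one more pair from this class, carry the difference at B3LYP-D3(BJ)/def2-SVP over unchanged; eight times out of ten the difference at B3LYP-D3(BJ)/def2-TZVP lies within 0.9 kcal/mol of that; in 2,049 of the 2,304 ranked pairs the lower member stays the same; one reaction energy alone shifts by 7.7 kcal/mol in the median, at least double the 0.4 kcal/mol of a difference; the accuracy of either level is not what these counts test.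

In this pair the difference changes by 0.8 kcal/mol, within the rule's 0.9 kcal/mol; the call is too close at B3LYP-D3(BJ)/def2-SVP; at B3LYP-D3(BJ)/def2-TZVP the lower reaction energy belongs to the bromo member.

How often such an estimate holds was counted on some computed cases of the class; for further cases it may hold less often.

B3LYP-D3(BJ)/def2-TZVP puts the reaction energies too high: on the same geometries ωB97M-V/def2-TZVP gives -47.0 kcal/mol for the bromo member and -46.3 kcal/mol for the chloro member.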